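Student: What exactly is "the barrier" of this step, and how many numbers can it be?

Tutor: The bonds come straight from the drawing, `O=[C:1]=[C:7](Cl)Cl.CC[C:6]#[C:5]COC(C)=O>>CC[C:6]1=[C:5](COC(C)=O)[C:1](=O)[C:7]1(Cl)Cl`. C7-C6 and C1-C5 are the two new bonds. C7-C1, double in the left-hand molecule, drops to a single bond. C5-C6 is drawn triple on the left and double on the right. C1 keeps its oxygen and C7 its two chlorines, while C6 carries the ethyl group and C5 the methylene that bears the ester group. The product is drawn with a four-membered ring.

The step drawn here, read from left to right, is a [2+2] cycloaddition of a ketene with an alkyne to a cyclobutenone.

Between these two ends lies one saddle point, and your question splits into three. How high does it stand? From which zero is that height counted? How much does the height depend on the level of theory?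

We need a convention before any energy: here the level is ωB97M-V/def2-TZVP//B3LYP-D3(BJ)/def2-SVP in the gas phase, energies are told in electronic energy and a barrier is measured from the separated molecules, save where something else is named. Under that convention the calculation finds a 10.5 kcal/mol barrier above the separated molecules, in electronic energy at ωB97M-V/def2-TZVP//B3LYP-D3(BJ)/def2-SVP in the gas phase.

Now the starting point. Two molecules can also settle into a complex, and that minimum stands at the reactant end of this path. Counting from it, the climb is a 17.7 kcal/mol barrier above the complex of the two partners, in electronic energy at ωB97M-V/def2-TZVP//B3LYP-D3(BJ)/def2-SVP in the gas phase. The two zeros can also be compared at the level that produced the geometries. Counted from the complex of the two partners the barrier in electronic energy at B3LYP-D3(BJ)/def2-SVP in the gas phase is 11.1 kcal/mol higher than counted from the separated molecules. One caution: in a basis of this size each partner borrows the other's basis functions once the two are close, which lowers the complex and the transition state by a few kcal/mol against the separated molecules (basis-set superposition).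

Next, the level of theory. Hold the geometries still and change only the method and basis set used for the energy. On the geometries optimised at B3LYP-D3(BJ)/def2-SVP, the saddle point's and those of the minima on both sides, the barrier in electronic energy above the separated molecules in the gas phase comes to 5.3 kcal/mol at B3LYP-D3(BJ)/def2-SVP, 12.4 kcal/mol at B3LYP/6-31G(d), 3.5 kcal/mol at B3LYP-D3(BJ)/6-31G(d), 8.6 kcal/mol at M06-2X/6-311+G(d,p) and 10.5 kcal/mol at ωB97M-V/def2-TZVP. Each of these values can also be read as a shift. In electronic energy in the gas phase, the change from B3LYP-D3(BJ)/def2-SVP to B3LYP/6-31G(d)//B3LYP-D3(BJ)/def2-SVP raises the barrier, counted from the separated molecules, by 7.1 kcal/mol. Then, in electronic energy in the gas phase, the change from B3LYP-D3(BJ)/def2-SVP to B3LYP-D3(BJ)/6-31G(d)//B3LYP-D3(BJ)/def2-SVP lowers the barrier, counted from the separated molecules, by 1.8 kcal/mol. Beside those stands a third comparison: in electronic energy in the gas phase, the change from B3LYP-D3(BJ)/def2-SVP to M06-2X/6-311+G(d,p)//B3LYP-D3(BJ)/def2-SVP raises the barrier, counted from the separated molecules, by 3.3 kcal/mol.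

The medium comes last, and the reference stays the same. Going from the gas phase to a conductor-like polarizable continuum model of acetonitrile at B3LYP-D3(BJ)/def2-SVP, in electronic energy, lowers the barrier, counted from the separated molecules, by 2.5 kcal/mol. A second continuum treatment of that medium gives a further figure: going from the gas phase to the SMD (solvation model based on density) continuum model of acetonitrile at B3LYP-D3(BJ)/def2-SVP, in electronic energy, lowers the barrier, counted from the separated molecules, by 2.8 kcal/mol. For the other medium, going from the gas phase to a conductor-like polarizable continuum model of toluene at B3LYP-D3(BJ)/def2-SVP, in electronic energy, lowers the barrier, counted from the separated molecules, by 1.3 kcal/mol.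

That leaves the product end of the path, `CCC1=C(COC(C)=O)C(=O)C1(Cl)Cl`. The path shows a reaction energy of -51.6 kcal/mol between the minima at the two ends of the path, in electronic energy at B3LYP-D3(BJ)/def2-SVP in the gas phase. The same path has a reaction energy of -51.7 kcal/mol between the minima at the two ends of the path, in electronic energy at ωB97M-V/def2-TZVP//B3LYP-D3(BJ)/def2-SVP in the gas phase.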